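`Cl[C:6][CH2:7]c1ccc(Br)cc1`

Start with what sits on the two reacting carbons, chlorine on C6 and a para-bromophenyl ring on C7, in the step `Cl[C:6][CH2:7]c1ccc(Br)cc1>>Cl/[CH:6]=[CH:7]/c1ccc(Br)cc1`. As drawn, from left to right, this step is a 1,2-shift of hydrogen in a singlet carbene.

What do you see at C6 in the reactant? This carbon is drawn with two neighbours, the chlorine and C7, and it carries no hydrogen. And at C7? Here you count four neighbours: C6, the ring and two hydrogens, one of which we will call H7. The ring is a six-membered carbon ring, and its bromine stands at the position opposite the link to C7. Both sides of the reaction are drawn as neutral molecules, with no formal charge on any atom.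

Which bonds change, then? Look at H7 and follow it across the two carbons. H7-C7 breaks. H7-C6 forms. C7-C6 rises to a double bond. That gives you one bond formed, one broken and a third that changes its order. What about the rest of the molecule? The carbon-chlorine bond, the bond from C7 to the ring, the second hydrogen on C7 and the carbon-bromine bond all stand in the product as they stood in the reactant.

What is new in the product? It is an alkene: C6 now bears the former H7 and the chlorine, C7 bears its one hydrogen and the ring, and the chlorine and the ring are drawn trans across the double bond.

Barriers from the reactant at its lowest located minimum, in electronic energy, in the gas phase, on geometries optimised at B3LYP-D3(BJ)/def2-SVP. This step's barrier reads 8.5 kcal/mol at B3LYP-D3(BJ)/def2-SVP and 8.1 kcal/mol at ωB97M-V/def2-TZVP, a move by -0.4 kcal/mol. In its class, 117 steps computed alike, the same change comes to +0.8 kcal/mol in the median and to between -0.7 kcal/mol and +2.2 kcal/mol in eight of ten: this step lies inside that span. For a next step of this class computed alike: add the class's median to the barrier at B3LYP-D3(BJ)/def2-SVP and allow for 1.5 kcal/mol: in eight of ten or more of these steps the sum lay that near the barrier at ωB97M-V/def2-TZVP. This step's own sum, 9.3 kcal/mol, misses its barrier at ωB97M-V/def2-TZVP by 1.2 kcal/mol: within the allowance; with nothing added the two barriers lie 0.4 kcal/mol apart; this step is one of the 117 steps counted.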